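In `C1C[N+:8]([O-:4])=[CH:1]C1.CCCC[C:9]#[CH:2]>>CCCC[C:9]1=[CH:2][C@H:1]2CCC[N:8]2[O:4]1`, the bonds to be made are C1-C2 and O4-C9. No bond has to be broken outright: C1-N8 drops to a single bond, and C2-C9 drops from a triple to a double bond.

Look at the left side as drawn. `[O-:4][N+:8]1=[CH:1]CCC1` is a five-membered ring in which N8 bears the positive charge, O4 sits on N8 with the negative charge, and C1 is double-bonded to N8. `[CH:2]#[C:9]CCCC` is a terminal alkyne: C2 carries a hydrogen and C9 carries the butyl chain. On the right, `CCCC[C:9]1=[CH:2][C@H:1]2CCC[N:8]2[O:4]1` has lost both formal charges and gained a second five-membered ring, made of O4, C9, C2, C1 and N8, which shares C1 and N8 with the original ring. The butyl chain stays on C9, now right beside O4, and C1 has become a stereocentre.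

The step drawn here, read from left to right, is a 1,3-dipolar cycloaddition of a nitrone to an alkyne.

For anyone planning this reaction, the open questions are plain. How high is the barrier? Is that one number, or does it move when I change how the energy is worked out? What happens to it once a solvent is put around the molecules? And where does the step end up?

One saddle point can carry several numbers, all correct. Terms come before numbers: unless something else is named, an energy here is an electronic energy at ωB97M-V/def2-TZVP on geometries from B3LYP-D3(BJ)/def2-SVP in the gas phase and a barrier is counted from the separated molecules. With that agreed, the reaction has to get over a 13.0 kcal/mol barrier at ωB97M-V/def2-TZVP//B3LYP-D3(BJ)/def2-SVP in the gas phase, in electronic energy, above the separated molecules.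

Now hold the structures still and change the way the energy is worked out. Side by side, on the geometries optimised at B3LYP-D3(BJ)/def2-SVP, the saddle point's and those of the minima on both sides, the barrier in electronic energy above the separated molecules in the gas phase comes to 8.3 kcal/mol at B3LYP-D3(BJ)/def2-SVP, 12.9 kcal/mol at B3LYP-D3(BJ)/def2-TZVP, 14.6 kcal/mol at M06-2X/def2-TZVP and 13.0 kcal/mol at ωB97M-V/def2-TZVP. Read as a change, from B3LYP-D3(BJ)/def2-SVP to B3LYP-D3(BJ)/def2-TZVP//B3LYP-D3(BJ)/def2-SVP the barrier, counted from the separated molecules, rises by 4.6 kcal/mol; both barriers are in electronic energy in the gas phase. Likewise, from B3LYP-D3(BJ)/def2-SVP to M06-2X/def2-TZVP//B3LYP-D3(BJ)/def2-SVP the barrier, counted from the separated molecules, rises by 6.3 kcal/mol; both barriers are in electronic energy in the gas phase.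

Last comes the solvent, treated as a continuum around the molecules, with two models for each of two solvents. For acetonitrile, the barrier, counted from the separated molecules, rises by 3.9 kcal/mol on the way from the gas phase into a conductor-like polarizable continuum model of acetonitrile, at B3LYP-D3(BJ)/def2-SVP, in electronic energy. With the second acetonitrile model, the barrier, counted from the separated molecules, rises by 3.5 kcal/mol on the way from the gas phase into the SMD (solvation model based on density) continuum model of acetonitrile, at B3LYP-D3(BJ)/def2-SVP, in electronic energy. Toluene comes next: the barrier, counted from the separated molecules, rises by 2.2 kcal/mol on the way from the gas phase into a conductor-like polarizable continuum model of toluene, at B3LYP-D3(BJ)/def2-SVP, in electronic energy. With the second toluene model, the barrier, counted from the separated molecules, rises by 2.2 kcal/mol on the way from the gas phase into the SMD (solvation model based on density) continuum model of toluene, at B3LYP-D3(BJ)/def2-SVP, in electronic energy.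

That leaves the question of where the step leads. The calculation finds a reaction energy of -41.6 kcal/mol at B3LYP-D3(BJ)/def2-SVP in the gas phase, in electronic energy, between the minima at the two ends of the path. The step ends with a reaction energy of -44.5 kcal/mol at ωB97M-V/def2-TZVP//B3LYP-D3(BJ)/def2-SVP in the gas phase, in electronic energy, between the minima at the two ends of the path.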